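`C[Si](C)(C)C/[N:2]=[CH:9]/[CH:4]=[CH:5]\[O:1][C:3](C)=O>>C[Si](C)(C)C[N:2]([C:3](C)=O)/[CH:9]=[CH:4]\[CH:5]=[O:1]`

`C[C:3](=O)[O:1]/[CH:5]=[CH:4]\[CH:9]=[N:2]\c1cccc(Cl)c1>>C[C:3](=O)[N:2](c1cccc(Cl)c1)/[CH:9]=[CH:4]\[CH:5]=[O:1]`

The two reactions shown share their class: either one, taken from left to right as drawn, is a 1,5-shift of an acyl group from oxygen to nitrogen.

The single change between the two structures is the group on N2: the (trimethylsilyl)methyl member carries a (trimethylsilyl)methyl group there, and the 3-chlorophenyl member a 3-chlorophenyl group. The left-hand side of each reaction is an open chain with an acetyl group at one end and an imine at the other. C3 is the carbonyl carbon of that acetyl group and is bonded to O1, O1 is bonded to C5, and the chain runs on through C4 and C9 to N2. The right-hand side is an open chain as well, with the acetyl group bonded to N2 and an aldehyde at the far end, where O1 is the carbonyl oxygen on C5.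

The right-hand side has the new bond N2-C3, and O1-C3 is lost. Along the chain, C9-C4 and C5-O1 each rise to a double bond, while N2-C9 and C4-C5 each drop to a single bond.

The changed group stands on N2 on both sides, and N2 is an atom whose bonds change. In the (trimethylsilyl)methyl member, N2 is bonded to a methylene carbon, and that carbon carries the silicon with its three methyl groups. In the 3-chlorophenyl member, N2 is bonded to a carbon of a six-membered ring, with one ring carbon between that carbon and the one bearing the chlorine.

Both reaction energies are defined alike: the difference between the reactant and the product, each at its lowest located minimum, with the left-hand side subtracted; reactants and products keep their gas-phase structures, and the solvent model is applied to these in a single-point calculation; the four reaction energies are electronic energies, computed at B3LYP-D3(BJ)/def2-SVP; a difference of 1.0 kcal/mol or less is too close to call; above that, the lower reaction energy is the more negative or less positive one.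

In the gas phase the reaction energy of the (trimethylsilyl)methyl member is -8.6 kcal/mol and that of the 3-chlorophenyl member -1.5 kcal/mol: the (trimethylsilyl)methyl member is lower in reaction energy by 7.1 kcal/mol.

The reaction energies in a conductor-like polarizable continuum model of acetonitrile are -12.8 kcal/mol (the (trimethylsilyl)methyl member) and -5.6 kcal/mol (the 3-chlorophenyl member): a difference of 7.2 kcal/mol, and the (trimethylsilyl)methyl member lies lower.

The difference, the 3-chlorophenyl member's reaction energy less the (trimethylsilyl)methyl member's, is itself a reaction energy: that of a formal exchange, the 3-chlorophenyl member's reaction run forwards and the (trimethylsilyl)methyl member's run backwards.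

Between the gas phase and the conductor-like model of acetonitrile the shifts in reaction energy are -4.2 kcal/mol for the (trimethylsilyl)methyl member, -4.1 kcal/mol for the 3-chlorophenyl member; the difference was +7.1 kcal/mol and becomes +7.2 kcal/mol: a change of 0.1 kcal/mol.

For this class the count runs over 168 pairs, which draw on 147 reactions: the median shift of a reaction energy is 2.0 kcal/mol in size, the median change of a difference 1.1 kcal/mol; eight in ten differences change by 2.2 kcal/mol or less; of 107 pairs with a lower member in the gas phase, that member is still the lower in the conductor-like model of acetonitrile in 82, the other one in 2, and the call is too close in 23; that count includes this pair.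

If a further pair from the class is to be judged, the difference in the gas phase serves as the estimate in the conductor-like model of acetonitrile, to within 2.2 kcal/mol eight times out of ten; the lower member stays the lower in 82 of 107 pairs that can be ranked; single reaction energies are shifted more, but less than twice as much: 2.0 kcal/mol against 1.1 kcal/mol in the median; the 2.2 kcal/mol reflects how the differences scatter, not how accurate the continuum model is.

The rule, applied to this pair, misses by 0.1 kcal/mol, within the 2.2 kcal/mol allowed; in the gas phase as in the conductor-like model of acetonitrile, the lower reaction energy belongs to the (trimethylsilyl)methyl member.

How often such an estimate holds was counted on some computed cases of the class; for further cases it may hold less often.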